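Structures first. The step as drawn is `C1C[N+:5]([O-:9])=[CH:2]C1.FC(F)[C:6]#[CH:1]>>FC(F)[C:6]1=[CH:1][C@@H:2]2CCC[N:5]2[O:9]1`. I read the left side. C2 carries one hydrogen and one ring methylene, and it is double-bonded to N5. N5 carries a positive formal charge and O9 a negative one, and O9 is bonded to N5 alone. The nitrone is a ring of five atoms, with three methylene groups in it. Now the alkyne. C1 is the terminal carbon and carries one hydrogen. C6 carries the difluoromethyl group and has no hydrogen of its own. C1-C6 is triple as drawn.

The step drawn here, read from left to right, is a 1,3-dipolar cycloaddition of a nitrone to an alkyne.

I look at the right side of the drawing. Two bonds form: C2-C1 and O9-C6. Each new bond joins one atom of the nitrone to one atom of the alkyne. So C1 ends up bonded to C2, and C6, with its difluoromethyl group, ends up bonded to O9. A new ring closes through C2, C1, C6, O9 and N5, and it shares C2-N5 with the old ring. C2-N5 drops to a single bond. C1-C6 is double on the right side. The formal charges on N5 and O9 are gone there, and C2 is a stereocentre with one hydrogen.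

That is what the drawing tells me. Now I follow the path. I need energies. Energies are given in electronic energy at B3LYP-D3(BJ)/def2-SVP in the gas phase, unless something else is named, and a barrier is counted from the complex of the two partners. I also need bond orders. By bond order is meant the Wiberg bond order in the IAO basis, by charge the IAO charge.

I take the two pairs that must join, C2 with C1 and O9 with C6. 3% into the stretch of the path in which the bonds change, the electronic energy at B3LYP-D3(BJ)/def2-SVP in the gas phase stands at 5.6 kcal/mol above the complex of the two partners; C2-C1 is 2.65 Å long (bond order 0.06), O9-C6 is 2.49 Å long (0.06).

Where does the transition state lie? The transition state comes at 41% of the stretch of the path in which the bonds change. How high does it stand? The calculation finds a barrier in electronic energy above the complex of the two partners at B3LYP-D3(BJ)/def2-SVP in the gas phase that comes to 13.1 kcal/mol. Beside it stands a barrier in electronic energy above the complex of the two partners at ωB97M-V/def2-TZVP//B3LYP-D3(BJ)/def2-SVP in the gas phase that comes to 14.9 kcal/mol.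

How far have the bond changes come at that point? Judged by how far the bond changes have come at the transition state, 31% on average (under 40% early, over 60% late), the transition state is early; the per cent of the stretch says where it lies on the way, which is another measure. I take that and go on. The path runs in one stage.

I turn to C2-C1 and O9-C6 once more. 100% into the stretch of the path in which the bonds change, the electronic energy at B3LYP-D3(BJ)/def2-SVP in the gas phase stands at 30.3 kcal/mol below the complex of the two partners; C2-C1 is 1.58 Å long (bond order 0.97), O9-C6 is 1.41 Å long (0.99). At 100% of that stretch the path is not yet at its end: the energy there lies 12.9 kcal/mol above the minimum at the product end of the path. The calculation gives a reaction energy in electronic energy between the minima at the two ends of the path at B3LYP-D3(BJ)/def2-SVP in the gas phase that comes to -43.2 kcal/mol.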